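`COC(=O)CC(C)(C)[C:6]#[CH:9].C[S:7][OH:2]`

How much does it cost to move one hydrogen from O2 to C9 and attach S7 to C6?

The step as drawn: `COC(=O)CC(C)(C)[C:6]#[CH:9].C[S:7][OH:2]>>COC(=O)CC(C)(C)[C:6](=[CH2:9])[S@@:7](C)=[O:2]`. The step drawn here, read from left to right, is a syn addition of a sulfenic acid to an alkyne over five centres, giving the vinyl sulfoxide. Partner A is `[CH:9]#[C:6]C(C)(C)CC(=O)OC`, which bears C6 and C9, and partner B is `C[S:7][OH:2]`, which bears O2, S7 and H2.

Reading the structures: C9 is the terminal alkyne carbon and carries one hydrogen. C6 is the inner alkyne carbon, attached to a carbon with two methyl groups and a methylene that leads to the methyl ester. S7 carries a methyl group and O2, and H2 is bonded to O2. C9-H2 and C6-S7 form, O2-H2 breaks, C9-C6 drops to a double bond, and S7-O2 rises to a double bond. Open questions for later me: how far has each of the three bonds come at the saddle point, what does the moving hydrogen do, which partner gives up electrons, and what does the bending cost?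

By bond order is meant the Wiberg bond order in the IAO basis, by charge the IAO charge, at B3LYP-D3(BJ)/def2-SVP. The optimised saddle point has 1.44 Å for C9-H2 and 2.41 Å for C6-S7 and 1.16 Å for O2-H2 at the transition state. On average the three forming and breaking bonds stand at 40% of their change in bond order, and the saddle point is central. The path has a single stage.

Now the hydrogen: along the path O2-H2 and C9-H2 change together, and C9-H2 and O2-H2 are about equally far along at the transition state. The crossing itself comes with a single imaginary frequency of 898i cm-1. Of the stretching of the three forming and breaking bonds in the imaginary mode, C9-H2 makes up 54%, and of the stretching of the three forming and breaking bonds in the imaginary mode, O2-H2 makes up 45%.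

Which way do the electrons go? Partner B has given up 0.15 e of charge at the transition state, and partner A has taken up 0.15 e of charge at the transition state. On partner B the atom to look at is sulfur: the calculation has S7 with a charge of 0.32 e at the reactant end of the path and S7 with a charge of 0.61 e at the transition state.

On to the energies. The setting, unless another is named: electronic energy, ωB97M-V/def2-TZVP//B3LYP-D3(BJ)/def2-SVP, the gas phase, with a barrier measured from the complex of the two partners. The climb comes out as a barrier of 21.1 kcal/mol in electronic energy above the complex of the two partners at ωB97M-V/def2-TZVP//B3LYP-D3(BJ)/def2-SVP in the gas phase. What does it cost to bend each partner into shape? The 21.9 kcal/mol of electronic energy to distort partner A, the 18.5 kcal/mol of electronic energy to distort partner B and the electronic interaction energy of -35.4 kcal/mol between them add up to the barrier of 5.0 kcal/mol in electronic energy above the separated molecules at B3LYP-D3(BJ)/def2-SVP in the gas phase. And where does the step end? It closes with a -20.5 kcal/mol reaction energy in electronic energy between the minima at the two ends of the path at ωB97M-V/def2-TZVP//B3LYP-D3(BJ)/def2-SVP in the gas phase.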